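Look at what is drawn on the board. In the azide `N#CC[N:3]=[N+:8]=[N-:1]`, a cyanomethyl group sits on N3, and N1 at the far end of the nitrogen chain carries no group at all. In the alkene `CC(=O)N[C:6](C)=[CH2:5]`, C6 bears a methyl group and the nitrogen of an acetyl amide, while C5 is a bare methylene end.

Which atoms can meet? You have two ways to pair them. On the substituted carbon at substituted nitrogen path, N3-C6 and N1-C5 form, as in `N#CC[N:3]=[N+:8]=[N-:1].CC(=O)N[C:6](C)=[CH2:5]>>CC(=O)N[C@@:6]1(C)[N:3](CC#N)[N:8]=[N:1][CH2:5]1`. On the substituted carbon at terminal nitrogen path, N3-C5 and N1-C6 form, as in `N#CC[N:3]=[N+:8]=[N-:1].CC(=O)N[C:6](C)=[CH2:5]>>CC(=O)N[C@@:6]1(C)[N:1]=[N:8][N:3](CC#N)[CH2:5]1`. The bonds are different, but the shape is shared: on each path the reacting atoms form a ring of five atoms at the transition state. You can also see that N3-N8 and C5-C6 each drop to a single bond in both drawn products.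

What would you forecast from the drawing alone? The forecaster reasoned that the lone pair of the amide nitrogen would push density onto C5. It reasoned that C6 would be the atom best able to carry positive charge. The forecaster thought that N1 would accept electrons most readily and that N3 would donate them. The forecaster argued that C5 reaching toward N1 and N3 closing onto C6 would match both partners. The reverse pairing should work against both polarities. The forecaster expected that the substituted carbon at substituted nitrogen path would have the lower barrier, and it also guessed a size for the gap.

The level is ωB97M-V/def2-TZVP//B3LYP-D3(BJ)/def2-SVP in the gas phase and the energies are given in electronic energy, unless something else is named; a barrier is counted from the separated molecules. On the ordering of the two paths, the blind forecast that the substituted carbon at substituted nitrogen path would have the lower barrier holds: the barrier in electronic energy above the separated molecules at ωB97M-V/def2-TZVP//B3LYP-D3(BJ)/def2-SVP in the gas phase on the substituted carbon at terminal nitrogen path, 17.4 kcal/mol, is higher than that on the substituted carbon at substituted nitrogen path, 13.7 kcal/mol. The blind forecast of 5.0 kcal/mol for the gap by which the substituted carbon at substituted nitrogen path would lie below the other, both barriers taken in electronic energy above the separated molecules at ωB97M-V/def2-TZVP//B3LYP-D3(BJ)/def2-SVP in the gas phase, came out 1.3 kcal/mol too large, which counts as a hit.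

How far apart do the two saddle points lie? The barrier in electronic energy above the separated molecules at ωB97M-V/def2-TZVP//B3LYP-D3(BJ)/def2-SVP in the gas phase of the substituted carbon at terminal nitrogen path lies 3.7 kcal/mol above that of the substituted carbon at substituted nitrogen path. In the calculation, the substituted carbon at substituted nitrogen path is favoured over the substituted carbon at terminal nitrogen path, of the paths computed. Now take the level used for the geometries: the barrier in electronic energy above the separated molecules at B3LYP-D3(BJ)/def2-SVP in the gas phase on the substituted carbon at terminal nitrogen path, 11.4 kcal/mol, is higher than that on the substituted carbon at substituted nitrogen path, 6.4 kcal/mol.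

What do the two transition states have in common? The bond orders are of Wiberg's kind, in the IAO basis and the charges are IAO charges, at B3LYP-D3(BJ)/def2-SVP. The transition state is early in both paths. Looking at the forming bonds, the mean share of their change in bond order that the two forming bonds have made at the transition state of the substituted carbon at substituted nitrogen path, 34%, and that at the transition state of the substituted carbon at terminal nitrogen path, 35%, are about the same. And the products? The reaction energy in electronic energy between the separate, relaxed molecules of the two sides at ωB97M-V/def2-TZVP//B3LYP-D3(BJ)/def2-SVP in the gas phase on the substituted carbon at substituted nitrogen path, -35.6 kcal/mol, and that on the substituted carbon at terminal nitrogen path, -35.5 kcal/mol, are about the same.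

Where, then, do the two transition states part ways? Begin with the balance between the forming bonds: the synchronicity at the transition state of the substituted carbon at terminal nitrogen path, 0.93, is larger than that at the transition state of the substituted carbon at substituted nitrogen path, 0.76. Next, go to the terminal nitrogen, where the charge on N1 at the transition state of the substituted carbon at terminal nitrogen path, -0.18 e, is more negative than that at the transition state of the substituted carbon at substituted nitrogen path, -0.15 e. On the two alkene carbons, the substituted carbon at substituted nitrogen path shows 0.17 e on C6 at the transition state of the substituted carbon at substituted nitrogen path and -0.31 e on C5. Turning to the substituted carbon at terminal nitrogen path, you find 0.10 e on C6 at the transition state of the substituted carbon at terminal nitrogen path and -0.27 e on C5. That leaves the nitrogen with the cyanomethyl group: the charge on N3 at the transition state of the substituted carbon at substituted nitrogen path, -0.26 e, is more negative than that at the transition state of the substituted carbon at terminal nitrogen path, -0.19 e.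

Does the charge on N3 at the transition state go along with the barrier here?

In this pair the lower barrier in electronic energy above the separated molecules at ωB97M-V/def2-TZVP//B3LYP-D3(BJ)/def2-SVP in the gas phase goes with the more negative charge on N3 at the transition state.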